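The bonds to sort out in `CC(=O)OC[C@H:3](C(C)C)[C:9](=O)[N:1]=[N+:7]=[N-:8]>>CC(=O)OC[C@H:3](C(C)C)[N:1]=[C:9]=O.[N:7]#[N:8]`: C3-N1 has to form, while C3-C9 and N1-N7 have to break. As drawn, from left to right, this step is a Curtius rearrangement.

Note to self, going atom by atom through the reactant `CC(=O)OC[C@@H:3]([C:9](=O)[N:1]=[N+:7]=[N-:8])C(C)C`, an acyl azide. C9 is its carbonyl carbon: it carries a doubly bonded oxygen and has single bonds to C3 and to N1. N1 is the inner end of the azide chain N1, N7, N8, which is drawn with double bonds along it, a formal plus charge on N7 and a formal minus charge on N8. C3 is the stereocentre next to the carbonyl carbon. Beyond C9, it bears a hydrogen, an isopropyl group and an acetoxymethyl group, so the acetate ester stands one methylene away from this reacting carbon. None of these three groups changes anywhere in the step: they are drawn the same on both sides.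

Now the change, read from C3. In the reactant C3 is bonded to C9; in the product `CC(=O)OC[C@@H:3]([N:1]=[C:9]=O)C(C)C`, an isocyanate, it is bonded to N1. So C3 shifts by one atom along the chain and takes its hydrogen, its isopropyl group and its acetoxymethyl group with it, and it carries the same stereo mark on both sides as drawn.

Read from N1, the two changes meet on one atom. N1 has C9 and N7 as neighbours in the reactant, and C3 and C9 as neighbours in the product. C9-N1 is single in the azide and rises to a double bond in the isocyanate. C9 holds on to its oxygen, and so it ends with two double bonds, one to N1 and one to that oxygen.

The rest of the chain leaves as `[N:7]#[N:8]`: N7 and N8 go off as dinitrogen, and N7-N8 is drawn double in the azide and triple in the product. Both products are drawn with no formal charges.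

At B3LYP-D3(BJ)/def2-SVP in the gas phase: electronic energies, counted from the minimum at the reactant end of the path; a bond's progress is the share made of its change in Wiberg bond order between the path's two ends. 33.9 kcal/mol up to the saddle point, -49.6 kcal/mol from end to end of the path. The saddle point has C3-N1 at 2.19 Å (bond order 0.16), C3-C9 at 1.60 Å (bond order 0.76) and N1-N7 at 1.80 Å (bond order 0.48). On the mean the three forming and breaking bonds have come 34% of their way at the saddle point; the 205 steps of its class computed alike show a median of 34%, eight of ten between 33% and 36%: this step lies at that median. Up to a reaction energy of -47.6 kcal/mol, their median, these steps make up the more downhill half, with saddle points at a median of 35%; the other half at 34%: within a point of each other: in this class the two halves do not part; this step is of the more downhill half. Beside two other classes computed alike, from the most downhill on, each with its median reaction energy and the median of how far the bonds have come at its saddle points: this step's own class, 205 steps: -47.6 kcal/mol, 34%; 124 steps of the kind a transfer of two hydrogens from formic acid to a carbonyl group, drawn as one step: -17.4 kcal/mol, 42%; 52 steps of the kind a 1,3-borotropic shift of an allylboron compound: +5.4 kcal/mol, 54%. In this step's class the bonds have come within 2 points of the class's median in eight of ten or more of the steps: so much to allow for on a next step of the class. On the same geometries the more reliable ωB97M-V/def2-TZVP gives this step a barrier of 25.9 kcal/mol and a reaction energy of -57.2 kcal/mol. At ωB97M-V/def2-TZVP the median reaction energy for this step's class would be about -56 kcal/mol in place of -47.6 kcal/mol.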